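Exam question: follow the step below from its reactant end to its product end, and state how high the barrier stands and where on the path the transition state lies.

At the reactant end of the path, the two molecules stand as drawn in `C/[N+:6]([CH2-:2])=[CH:9]/C.Br[C:5]#[CH:8]>>C[N:6]1[CH2:2][C:5](Br)=[CH:8][C@H:9]1C`. The step drawn here, read from left to right, is a 1,3-dipolar cycloaddition of an azomethine ylide to an alkyne.

In the ylide, `C/[N+:6]([CH2-:2])=[CH:9]/C`, N6 carries the formal positive charge. It is bonded to C2, a methylene end with the formal negative charge, and by a double bond to C9, which bears a hydrogen and a methyl group. C2, N6 and C9 are thus a chain of three atoms, and its two ends are C2 and C9. In the alkyne, `Br[C:5]#[CH:8]`, a triple bond joins C5, which bears the bromine, to C8, which bears a hydrogen.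

The drawing of the product, `C[C@@H:9]1[CH:8]=[C:5](Br)[CH2:2][N:6]1C`, sets the task. C2-C5 forms and C9-C8 forms, so N6, C2, C5, C8 and C9 make up a ring of five atoms. C9-N6 drops to a single bond, and C8-C5 drops to a double bond. The formal charges on N6 and C2 are gone in this drawing, and the bromine stays on C5.

In this answer, unless something else is named, barriers are counted from the complex of the two partners and given in electronic energy, in the gas phase, at B3LYP-D3(BJ)/def2-SVP. Here the bond orders are of Wiberg's kind, in the IAO basis and the charges are IAO charges.

How high does the path climb? The calculation finds a barrier of 2.3 kcal/mol above the complex of the two partners, in electronic energy at B3LYP-D3(BJ)/def2-SVP in the gas phase. Beside it stands a barrier of 3.7 kcal/mol above the complex of the two partners, in electronic energy at ωB97M-V/def2-TZVP//B3LYP-D3(BJ)/def2-SVP in the gas phase.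

Where does the transition state lie? The transition state is reached at 17% of the stretch of the path in which the bonds change.

How far have the bond changes come at the transition state? Judged by how far the bond changes have come at the transition state, 14% on average (under 40% early, over 60% late), the transition state is early; the per cent of the stretch says where it lies on the way, which is another measure.

The path runs in one stage.

The atoms to look at on the path are C9 with C8 and C2 with C5. 17% of the way along the stretch of the path in which the bonds change, the electronic energy at B3LYP-D3(BJ)/def2-SVP in the gas phase lies 2.3 kcal/mol above the complex of the two partners; C9-C8 measures 2.70 Å (bond order 0.15), C2-C5 measures 2.55 Å (0.18).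

Then the atoms to read are again C9 with C8 and C2 with C5. 100% of the way along that stretch, the energy lies at -71.9 kcal/mol; C9-C8 measures 1.65 Å (bond order 0.93), C2-C5 measures 1.53 Å (0.99).

The point at 100% of that stretch is not the path's end: its energy stands 14.2 kcal/mol above the minimum at the product end of the path. Computed for the step as drawn is a reaction energy of -86.1 kcal/mol between the minima at the two ends of the path, in electronic energy at B3LYP-D3(BJ)/def2-SVP in the gas phase.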